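Student: How high is the barrier for `CC(C)(C)/[N:8]=[CH:3]/[C:9](C)=[N+:5]=[N-:4]>>CC(C)(C)[n:8]1[cH:3][c:9](C)[n:5][n:4]1`, and what does its transition state look like?

Tutor: Picture a forecaster who had the structures, the bonds that change, the level, the medium and the question, and who had no number of the calculation. Start where that forecaster started, with the drawing. N8 carries the tert-butyl group and is doubly bonded to C3. C3 is joined to C9, which bears a methyl group and the diazo group, with N5 next to C9 and N4 at the open end. N5 has a formal plus charge and N4 a formal minus charge. N8-N4 is the one bond that forms, and the formal charges are gone from the drawn product. The product `Cc1cn(C(C)(C)C)nn1` has a five-membered ring.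

The step drawn here, read from left to right, is a ring closure of an alpha-diazoimine to a 1,2,3-triazole.

The forecaster thought the driving force should be large. It reasoned that the product would gain from its closed ring and that the charge separation of the diazo group would be lost. The step should therefore be strongly downhill, with a transition state well short of a complete new bond. The forecaster argued that attack of the N8 lone pair on N4 should meet a low barrier. It expected a small free-energy price for tightening the chain into a ring. The forecaster expected N8-N4 to be still long at the transition state, and it judged that transition state to be early.

Now to the calculation. Here, what follows is free energy (low modes after Grimme, 1 atm) at ωB97M-V/def2-TZVP on geometries from B3LYP-D3(BJ)/def2-SVP in the gas phase wherever nothing else is named, with each barrier counted from the minimum at the reactant end of the path. The path runs in one stage. Across the whole step the calculation has a -27.9 kcal/mol reaction energy in free energy (low modes after Grimme, 1 atm) between the minima at the two ends of the path at ωB97M-V/def2-TZVP//B3LYP-D3(BJ)/def2-SVP in the gas phase.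

Does the medium matter for the climb? Going from the gas phase to the SMD (solvation model based on density) continuum model of acetonitrile at B3LYP-D3(BJ)/def2-SVP, in electronic energy, moves the barrier, counted from the reactant at its lowest located minimum, by 0.3 kcal/mol, which counts as about the same. Going from the gas phase to the SMD (solvation model based on density) continuum model of toluene at B3LYP-D3(BJ)/def2-SVP, in electronic energy, moves the barrier, counted from the reactant at its lowest located minimum, by 0.4 kcal/mol, which counts as about the same.

Now the height of the climb, taken across several levels of theory. Keeping the structures of the saddle point and of the minima on both sides as B3LYP-D3(BJ)/def2-SVP gave them, the barrier in free energy (low modes after Grimme, 1 atm) above the minimum at the reactant end of the path in the gas phase is 6.5 kcal/mol at B3LYP-D3(BJ)/def2-SVP, 6.9 kcal/mol at B3LYP/6-31G(d), 10.2 kcal/mol at M06-2X/6-311+G(d,p), 10.7 kcal/mol at M06-2X/def2-TZVP and 8.5 kcal/mol at ωB97M-V/def2-TZVP. The blind forecast of 11.0 kcal/mol for the barrier in free energy (low modes after Grimme, 1 atm) above the minimum at the reactant end of the path at ωB97M-V/def2-TZVP//B3LYP-D3(BJ)/def2-SVP in the gas phase lies 2.5 kcal/mol over the calculated value.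

Next, look at the bond that closes the ring. The optimised saddle point has N8-N4 at 2.33 Å at the transition state. The forecast of 2.15 Å for N8-N4 is 0.18 Å shorter than the calculated value. The path ends with N8-N4 at 1.34 Å at the product end of the path.

What about the electrons along the chain? For this question, the charges are IAO charges and the bond orders are of Wiberg's kind, in the IAO basis, at B3LYP-D3(BJ)/def2-SVP. The nitrogen bearing the tert-butyl group shows a charge of -0.32 e on N8 at the reactant end of the path and then a charge of -0.28 e on N8 at the transition state. Its partner at the open end of the diazo group shows a charge of -0.10 e on N4 at the reactant end of the path and then a charge of -0.07 e on N4 at the transition state.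

Last comes the question of how far each bond has moved. Around the closing atoms the calculation shows a bond order of 0.29 for N8-N4 beside a bond order of 2.21 for N5-N4. Along the carbon end of the chain stand a bond order of 1.16 for C3-C9 and a bond order of 1.75 for N8-C3. N8-N4 has covered 18% of the way to its product bond order. The blind forecast that the transition state would be early holds: the transition state is early.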